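Start with the ring as drawn. `C[n:7]1[cH:3][cH:8][cH:9][c:2]1N` is a five-membered ring of one nitrogen and four carbons. N7 carries a methyl group, and its two neighbours in the ring are C3, which holds a hydrogen, and C2, which holds the amino group. C9 stands next to C2 and C8 next to C3, each with one hydrogen; the one on C8 is H8.

The labelled equation is `C[n:7]1[cH:3][cH:8][cH:9][c:2]1N>>C[N:7]1[CH:3]=[C-:8][CH2:9][C+:2]1N`. What happens is a shift of a hydrogen between two neighbouring ring carbons. The C8-H8 bond breaks and the C9-H8 bond forms. C9 then holds two hydrogens and is a saturated methylene carbon, while C8 is left with no hydrogen at all. The product `C[N:7]1[CH:3]=[C-:8][CH2:9][C+:2]1N` is drawn with a negative formal charge on C8 and a positive formal charge on C2, the carbon that sits between N7 and the amino group. The five-membered ring itself stays closed, and the methyl and amino groups stay where they were.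

A synthetic chemist who reads such a step in a computational paper has a few plain questions. How high is the barrier for moving H8 across? How does the charge-separated product stand against the starting ring in energy? And how far does either number depend on the level named beside it?

One point of bookkeeping comes before any number: barriers are counted from the minimum at the reactant end of the path; unless something else is named they are given in electronic energy, in the gas phase, at B3LYP-D3(BJ)/def2-SVP. The saddle point and the minima on both sides were optimised at B3LYP-D3(BJ)/def2-SVP; every other level is a single point on those structures.

For the hydrogen shift the geometry's own level yields an 82.2 kcal/mol barrier in electronic energy above the minimum at the reactant end of the path at B3LYP-D3(BJ)/def2-SVP in the gas phase. For the product it yields a reaction energy in electronic energy between the minima at the two ends of the path at B3LYP-D3(BJ)/def2-SVP in the gas phase that comes to 67.3 kcal/mol.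

Next comes the same name without the added correction term, where the calculation finds an 82.2 kcal/mol barrier in electronic energy above the minimum at the reactant end of the path at B3LYP/def2-SVP//B3LYP-D3(BJ)/def2-SVP in the gas phase. As for the shift, set against B3LYP-D3(BJ)/def2-SVP, B3LYP/def2-SVP//B3LYP-D3(BJ)/def2-SVP moves the barrier, counted from the minimum at the reactant end of the path, by 0.0 kcal/mol, which counts as about the same, both in electronic energy in the gas phase. The product side has a reaction energy in electronic energy between the minima at the two ends of the path at B3LYP/def2-SVP//B3LYP-D3(BJ)/def2-SVP in the gas phase that comes to 67.3 kcal/mol.

Then come the two levels with the other basis set. The single points of one give an 80.6 kcal/mol barrier in electronic energy above the minimum at the reactant end of the path at M06-2X/def2-TZVP//B3LYP-D3(BJ)/def2-SVP in the gas phase. Here, set against B3LYP-D3(BJ)/def2-SVP, M06-2X/def2-TZVP//B3LYP-D3(BJ)/def2-SVP lowers the barrier, counted from the minimum at the reactant end of the path, by 1.6 kcal/mol, both in electronic energy in the gas phase. Alongside it stands a reaction energy in electronic energy between the minima at the two ends of the path at M06-2X/def2-TZVP//B3LYP-D3(BJ)/def2-SVP in the gas phase that comes to 65.9 kcal/mol.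

The remaining level returns a 79.9 kcal/mol barrier in electronic energy above the minimum at the reactant end of the path at ωB97M-V/def2-TZVP//B3LYP-D3(BJ)/def2-SVP in the gas phase. With it comes a reaction energy in electronic energy between the minima at the two ends of the path at ωB97M-V/def2-TZVP//B3LYP-D3(BJ)/def2-SVP in the gas phase that comes to 63.8 kcal/mol. For the barrier, set against B3LYP-D3(BJ)/def2-SVP, ωB97M-V/def2-TZVP//B3LYP-D3(BJ)/def2-SVP lowers the barrier, counted from the minimum at the reactant end of the path, by 2.3 kcal/mol, both in electronic energy in the gas phase.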